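Look with me at what sits on the reacting atoms of this reaction: `C[C:3](C)=[C:2]=O.C[C:9]#[C:1]c1ccco1>>C[C:3]1(C)[C:2](=O)[C:1](c2ccco2)=[C:9]1C`.

The step drawn here, read from left to right, is a [2+2] cycloaddition of a ketene with an alkyne to a cyclobutenone.

Start with the ketene. There you see C3 carrying two methyl groups, and C3 is double-bonded to C2, the carbon that also holds the oxygen. Now turn to the alkyne. C9 and C1 are the two ends of its triple bond: C9 carries a methyl group, and C1 carries a furan ring, joined through the ring carbon next to the furan oxygen. Which atom meets which? The labels tell you that two bonds form, C3-C9 and C2-C1. And what of the bonds already there? C3-C2 drops to a single bond, and C1-C9 drops to a double bond. Which ring do you get? In the drawn product, C3, C2, C1 and C9 make a four-membered ring, with the furan-bearing C1 next to the carbonyl carbon C2 and the methyl-bearing C9 next to C3.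

A solvent model enters by single points alone, on the geometries optimised in the gas phase; barriers are told in electronic energy, at B3LYP-D3(BJ)/def2-SVP; a barrier is counted from the separated molecules. This step's barrier is 19.1 kcal/mol in the gas phase and 16.9 kcal/mol in a conductor-like polarizable continuum model of acetonitrile: a change of -2.2 kcal/mol. Across the 80 steps counted in this class, the median of the shifts is -1.7 kcal/mol, and -3.2 kcal/mol to -0.4 kcal/mol is the span of eight in ten; this step belongs to those counted and lies within that span. For a further step that belongs to this class, the barrier in the gas phase less 1.7 kcal/mol serves as the estimate of the one in the conductor-like model of acetonitrile; the margin on that is 1.5 kcal/mol, the span's greatest distance from the median; the margin is as wide as the shift scatters in the class and says nothing of a model's accuracy; the margin of this class is larger than half of its median shift (1.5 kcal/mol against 1.7 kcal/mol): in eight of ten counted steps the barrier shifts the same way, by -3.2 kcal/mol at one end and -0.4 kcal/mol at the other. Taking this step as the case, 19.1 kcal/mol less 1.7 kcal/mol is 17.4 kcal/mol, while the conductor-like model of acetonitrile gives 16.9 kcal/mol, a distance of 0.5 kcal/mol, inside the margin; had nothing been taken off, 2.2 kcal/mol would lie between the two.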